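On seeing `n1(c(-c2cccs2)cc2c1cccc2)CC[N:4](CCC[CH2:3][Br:1])Cc1ccccn1>>[Br-:1].c1ccc2n(c(cc2c1)-c1sccc1)CC[N+:4]1(Cc2ncccc2)[CH2:3]CCC1`, the forecaster thought about charge, since a neutral molecule would part into a cation and an anion. As drawn, the step is a ring closure in which an amine displaces bromide from its own chain. The drawing shows bromine on C3, the end carbon of a four-carbon chain on the amine nitrogen N4. The same nitrogen carries a pyridylmethyl group and an ethyl arm running to an indole nitrogen, and that indole bears a thiophene. C3-N4 forms and Br1-C3 breaks.

The forecaster reasoned that in the gas phase only the molecule itself could stabilise the developing charge, so that charge should weigh on the barrier. The forecaster judged the primary carbon C3 easy to attack and the nitrogen N4 a fairly good nucleophile. The forecaster argued that the short tether would keep the attack of N4 from being linear and would cost some orbital overlap. Against that, the departing bromide should gain some help from positively polarised hydrogens on the chain. The large indole, thiophene and pyridine groups might help as well. The forecaster concluded with one figure for the barrier that balanced these effects.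

The forecaster reasoned that charge separation in the gas phase would need the bromide to be leaving in earnest before the energy peaks. Br1-C3 should therefore be stretched well beyond its normal length. C3-N4 should be fairly short, though the ring closure would keep it slightly longer than in a linear case.

Coordinates and energies rest on OrbMol v2 (a neural network potential). Barriers start from the starting minimum, as gas-phase electronic energy.

How high is the climb? The step comes out with a 23.7 kcal/mol barrier. The blind forecast of 24.0 kcal/mol for the barrier lay 0.3 kcal/mol too high. Next comes a reaction energy of -1.8 kcal/mol between the path's two minima, where the products lie together as an ion pair. The barrier rests on a single initial conformer.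

Now for the two bonds. GFN2-xTB provided the Wiberg bond orders. The reactant has Br1-C3 at 1.96 Å at the start of the path, and the saddle point has Br1-C3 at 2.51 Å in the transition state. The guess of 2.58 Å for Br1-C3 ended up 0.07 Å too long. The saddle point also shows a Br1-C3 bond order of 0.55.

The new ring bond is the other half of the picture. The product has C3-N4 measuring 1.54 Å in the path's last minimum. The saddle point shows a C3-N4 bond order of 0.33 in the transition structure, with C3-N4 of length 2.05 Å in the transition structure. The guess of 2.03 Å for C3-N4 was 0.02 Å too short. The potential stands in for ωB97M-V with def2-TZVPD.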